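Question: `O=[CH:1][O:7][CH:5]1CC1>>O=[CH2:1].C1C[C:5]1=[O:7]` In cyclopropyl formate, of the bonds that form or break, has the bond between the formyl carbon and the ester oxygen come furthest at the transition state?

Answer: The reactant `O=[CH:1][O:7][CH:5]1CC1` is a formate ester of a three-membered carbon ring; the products are formaldehyde `O=[CH2:1]` and cyclopropanone `C1C[C:5]1=[O:7]`. C1-H5 forms, C5-H5 breaks and C1-O7 breaks. The calculation shows that at the product end of the path the product molecules lie side by side in one complex.

In the order reactant end of the path, transition state, product end, the bonds that change have these Wiberg orders (IAO basis, at B3LYP-D3(BJ)/def2-SVP): C1-H5 0.00, 0.42, 0.91; C5-H5 0.93, 0.41, 0.00; C1-O7 1.10, 0.37, 0.03; O7-C5 0.92, 1.27, 1.90.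

C1-O7 joins the formyl carbon to the ester oxygen, and C1-H5 joins that carbon to the hydrogen coming from the ring carbon; among the bonds that form or break the one furthest along at the transition state is C1-O7, which breaks, at 68% of its change in bond order; the one least far along is C1-H5, which forms, at 46%.

In e, and once more in the order reactant end of the path, transition state, product end, the named atoms bear these IAO charges, at B3LYP-D3(BJ)/def2-SVP: H5 0.14, 0.07, 0.10; C5 0.07, 0.27, 0.40; O7 -0.33, -0.50, -0.36; C1 0.40, 0.29, 0.16.

O7 is the ester oxygen, placed between the formyl carbon and the ring carbon, and at the transition state O7 is more negative than at the reactant end of the path, by 0.17 e, and than at the product end, by 0.14 e. C5 is the ring carbon that bears both this oxygen and the migrating hydrogen, with two methylene groups of the ring beside it; among the named atoms C5 has become more positive by 0.20 e on the way to the transition state, more than any other. Taken together, the named atoms bear more charge, whatever its sign, at the transition state than at either end of the path.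

The Wiberg orders of an atom's own changing bonds, summed at the reactant end of the path, then at the transition state, then at the product end: O7 (C1-O7 and O7-C5): 2.02, 1.64, 1.93, with its lowest value at the transition state; C5 (C5-H5 and O7-C5): 1.85, 1.68, 1.90, with its lowest value at the transition state. Of every 100 named atoms, in the steps computed for this set as this one was, that have two or more changing bonds and are more negative at the transition state than at either end of the path, the sum of these bonds' orders is lowest at the transition state, by 0.10 or more against both ends, in 95, neither lowest nor highest by that much in 5, and highest in 0; O7 is one of the 95 with the lowest sum at the transition state.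

With the reacting atoms of the ester closed into a ring of four atoms at the transition state, the computed path has a barrier of 82.9 kcal/mol in electronic energy above the minimum at the reactant end of the path at ωB97M-V/def2-TZVP//B3LYP-D3(BJ)/def2-SVP in the gas phase.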